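Take a look at the drawing with me: `C[C:6](=O)[O:3][N-:4][C:2](=[O:5])[c:1]1cccc(F)c1>>C[C:6](=O)[O-:3].Fc1ccc[c:1]([N:4]=[C:2]=[O:5])c1`. What stands on the reacting atoms? N4 bears the formal negative charge and has two neighbours, C2 and O3. C2 is a carbonyl carbon, double-bonded to O5, and it carries the aryl ring through C1. That ring has a fluorine meta to C1. O3 links N4 to C6, the carbonyl carbon of an acetyl group.

Now read the right-hand side. N4 is bonded to C1, and C2 is double-bonded to both N4 and O5. O3 stays on C6 and bears the negative charge. So you can name the changes yourself: C1-N4 forms, C1-C2 breaks, and N4-O3 breaks. C2-N4 rises to a double bond.

The step drawn here, read from left to right, is a Lossen rearrangement of an O-acyl hydroxamate anion to an isocyanate and a carboxylate ion.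

How high should the climb be from the structures alone? The forecaster reasoned that an aryl ring is a good migrator because its ring system can bridge C2 and N4. The forecaster expected acetate to be a good leaving group. It reasoned that no proton transfer would be needed with the nitrogen already anionic. It pictured the negative charge passing from the nitrogen to the departing carboxylate. The forecaster thought the meta fluorine would raise the barrier a little.

And the energy of the whole step? The forecaster thought the step should run downhill on losing a weak nitrogen-oxygen bond and gaining a strong carbon-nitrogen double bond plus a solvated carboxylate.

Now to the calculation. To compare figures fairly, note that energies are given in electronic energy at ωB97M-V/def2-TZVP//B3LYP-D3(BJ)/ma-def2-SVP (with p functions on hydrogen) in a conductor-like polarizable continuum model of water, unless something else is named, and a barrier is counted from the reactant at its lowest located minimum; the geometries were optimised in that medium too. Start with the bare electronic energy, where the calculation finds a 31.7 kcal/mol barrier in electronic energy above the reactant at its lowest located minimum at ωB97M-V/def2-TZVP//B3LYP-D3(BJ)/ma-def2-SVP (with p functions on hydrogen) in a conductor-like polarizable continuum model of water. The blind forecast of 20.0 kcal/mol for the barrier in electronic energy above the reactant at its lowest located minimum at ωB97M-V/def2-TZVP//B3LYP-D3(BJ)/ma-def2-SVP (with p functions on hydrogen) in a conductor-like polarizable continuum model of water came out 11.7 kcal/mol too low.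

Next, walk through the kinds of energy. With zero-point energy the saddle point carries a 28.8 kcal/mol barrier in electronic energy with zero-point energy above the reactant at its lowest located minimum at ωB97M-V/def2-TZVP//B3LYP-D3(BJ)/ma-def2-SVP (with p functions on hydrogen) in a conductor-like polarizable continuum model of water. Enthalpy gives a 29.4 kcal/mol barrier in enthalpy above the reactant at its lowest located minimum at ωB97M-V/def2-TZVP//B3LYP-D3(BJ)/ma-def2-SVP (with p functions on hydrogen) in a conductor-like polarizable continuum model of water. Move on to free energy and you reach a 28.5 kcal/mol barrier in free energy (harmonic, 1 atm) above the reactant at its lowest located minimum at ωB97M-V/def2-TZVP//B3LYP-D3(BJ)/ma-def2-SVP (with p functions on hydrogen) in a conductor-like polarizable continuum model of water. Treating the low modes after Grimme yields a 28.3 kcal/mol barrier in free energy (low modes after Grimme, 1 atm) above the reactant at its lowest located minimum at ωB97M-V/def2-TZVP//B3LYP-D3(BJ)/ma-def2-SVP (with p functions on hydrogen) in a conductor-like polarizable continuum model of water.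

What is a standard state? It is the reference concentration or pressure at which a dissolved species is counted in a free energy. Change that reference and the harmonic treatment gives a 28.5 kcal/mol barrier in free energy (harmonic, 1 M) above the reactant at its lowest located minimum at ωB97M-V/def2-TZVP//B3LYP-D3(BJ)/ma-def2-SVP (with p functions on hydrogen) in a conductor-like polarizable continuum model of water. The Grimme treatment then gives a 28.3 kcal/mol barrier in free energy (low modes after Grimme, 1 M) above the reactant at its lowest located minimum at ωB97M-V/def2-TZVP//B3LYP-D3(BJ)/ma-def2-SVP (with p functions on hydrogen) in a conductor-like polarizable continuum model of water.

From where else can you count the climb? The reactant end of the path is a starting point of its own, and from there the calculation has a 31.7 kcal/mol barrier in electronic energy above the minimum at the reactant end of the path at ωB97M-V/def2-TZVP//B3LYP-D3(BJ)/ma-def2-SVP (with p functions on hydrogen) in a conductor-like polarizable continuum model of water.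

Where does the step lead? The step shows a reaction energy of -34.3 kcal/mol in electronic energy between the minima at the two ends of the path at B3LYP-D3(BJ)/ma-def2-SVP (with p functions on hydrogen) in a conductor-like polarizable continuum model of water. It also shows a reaction energy of -29.1 kcal/mol in electronic energy between the minima at the two ends of the path at ωB97M-V/def2-TZVP//B3LYP-D3(BJ)/ma-def2-SVP (with p functions on hydrogen) in a conductor-like polarizable continuum model of water. The calculation adds a reaction energy of -25.2 kcal/mol in electronic energy between the separate, relaxed molecules of the two sides at ωB97M-V/def2-TZVP//B3LYP-D3(BJ)/ma-def2-SVP (with p functions on hydrogen) in a conductor-like polarizable continuum model of water. The blind forecast of -30.0 kcal/mol for the reaction energy in electronic energy between the separate, relaxed molecules of the two sides at ωB97M-V/def2-TZVP//B3LYP-D3(BJ)/ma-def2-SVP (with p functions on hydrogen) in a conductor-like polarizable continuum model of water came out 4.8 kcal/mol too low.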